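Which groups sit on or next to the reacting atoms? In the reaction as drawn, `C[S@@:9](=[O:8])[S:1][CH2:2]c1ccc(C#N)cc1>>C[S:9][OH:8].N#Cc1ccc([CH:2]=[S:1])cc1`, a methyl group stands on the sulfinyl sulfur S9, and a phenyl ring with a para cyano group stands on the carbon C2.

The step drawn here, read from left to right, is a syn elimination of a thiosulfinate over five centres, giving a thiocarbonyl compound and a sulfenic acid.

What stands on the left? One molecule, the thiosulfinate `C[S@@:9](=[O:8])[S:1][CH2:2]c1ccc(C#N)cc1`. Its sulfur S1 links C2 to S9, and O8 is double-bonded to S9. C2 bears two hydrogens, of which H2 is the one that reacts. S9 carries a stereo mark in this molecule.

What stands on the right? Two molecules. The thiocarbonyl compound `N#Cc1ccc([CH:2]=[S:1])cc1` holds C2 and S1, and the ring with its cyano group stands on C2. The sulfenic acid `C[S:9][OH:8]` holds S9, O8 and H2, and its methyl group stands on S9, which carries no stereo mark here.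

Which bonds are new, and which are gone? H2-O8 forms, and it is the one new bond between atoms that were apart on the left. H2-C2 breaks, and S1-S9 breaks. C2-S1 rises to a double bond. S9-O8 drops to a single bond.

Which atoms take part in the ring? The reacting atoms H2, C2, S1, S9 and O8 form a ring of five atoms at the transition state.

Both reaction energies are taken between the separate, relaxed molecules of the two sides, the reactant side's energy being taken off the product side's; everything here is at B3LYP-D3(BJ)/def2-SVP in the gas phase, the geometries and harmonic frequencies too; the class is one in which one molecule becomes two; each species counts as an ideal gas at 1 atm, 298.15 K.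

A correction of -14.5 kcal/mol leads from this step's reaction energy of 14.2 kcal/mol in electronic energy to -0.3 kcal/mol in free energy.

The entropy term alone comes to -12.7 kcal/mol: two molecules move and turn freely where one did, and what was vibration is now free motion; the remaining -1.8 kcal/mol of the correction comes from zero-point energy and thermal enthalpy.

Over all 8,144 computed steps in which one molecule becomes two, whatever their class, none larger than 24 non-hydrogen atoms, around a median of -15.1 kcal/mol, four in five of the corrections lie from -17.1 kcal/mol to -13.3 kcal/mol; a step of an unknown class can go by this: take 15.1 kcal/mol off its electronic reaction energy, give or take 2.0 kcal/mol. That margin comes from the steps counted, most of which lose a small molecule, and does not hold for every class: many steps that split a molecule take off about 18 kcal/mol.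

-14.2 kcal/mol is the median correction of 83 counted steps of this one class; four in five of them lie from -15.4 kcal/mol to -13.5 kcal/mol; this step lies inside that range.

On a further step of the class the estimate of the reaction energy in free energy is its electronic reaction energy less 14.2 kcal/mol, give or take 1.2 kcal/mol, that range's farthest reach from its median; what the margin covers is the correction's spread, not the error of a reaction energy.

On this step, by the count of molecules alone, 14.2 kcal/mol less 15.1 kcal/mol gives -0.9 kcal/mol, 0.6 kcal/mol from the computed -0.3 kcal/mol: inside the count's margin of 2.0 kcal/mol.

The class's rule on this step: 14.2 kcal/mol less 14.2 kcal/mol gives 0.0 kcal/mol, 0.3 kcal/mol from the computed -0.3 kcal/mol, inside the class's margin of 1.2 kcal/mol; on this step the class's rule is the closer of the two. Oxidised sulfur needs a larger basis than def2-SVP. This step's electronic reaction energy is better taken from ωB97M-V/def2-TZVP, which on the same geometries gives +20.0 kcal/mol. In free energy that makes +5.5 kcal/mol, which is uphill, not downhill.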